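In `FC(F)(F)[C:3]([CH:5]=[CH2:4])=[O:9].C[C:8]1=[CH:7]C1>>C[C@@:8]12C[C@@H:7]1[CH2:4][CH:5]=[C:3](C(F)(F)F)[O:9]2`, which bonds are made, which are lost, and what margin should I keep on a further step of the same class?

Start with the bonds. C4-C7 and O9-C8 are the two new bonds on the product side. C3-O9, C4-C5 and C7-C8 each drop to a single bond, and C5-C3 rises to a double bond. The step drawn here, read from left to right, is a hetero-Diels-Alder reaction of a heterodiene with an alkene.

The heterodiene is a vinyl ketone: O9 is the carbonyl oxygen, C3 the carbonyl carbon, and C5 and C4 the two carbons of the vinyl group, with C4 as its methylene end. C3 also carries a trifluoromethyl group, and C5 carries a hydrogen. The alkene is a cyclopropene, a three-membered ring whose double bond joins C7 to C8 and whose third atom is a methylene carbon. C8 carries a methyl group and C7 a hydrogen. The product is a single bicyclic molecule, an enol ether. Its six-membered ring holds O9 and five carbons, and it shares the edge between C7 and C8 with the three-membered ring. In the product, C8 carries O9, the methyl group, the ring methylene and C7; C7 carries C4, its hydrogen and that same methylene.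

All energies are electronic energies in the gas phase; reaction energies are differences between the separate, relaxed molecules of the two sides; one set of geometries, optimised at B3LYP-D3(BJ)/def2-SVP, serves both levels. The reaction energy of this step is -59.1 kcal/mol at B3LYP-D3(BJ)/def2-SVP, -52.2 kcal/mol at B3LYP-D3(BJ)/def2-TZVP: a shift of +6.9 kcal/mol. Over 174 counted steps of this class, the shift has a median of +7.1 kcal/mol, eight of ten from +6.6 kcal/mol to +7.9 kcal/mol; not among those counted, this step lies inside that span. As to a further step of the class, add 7.1 kcal/mol to the value at B3LYP-D3(BJ)/def2-SVP, and the result estimates that step's reaction energy at B3LYP-D3(BJ)/def2-TZVP; 0.8 kcal/mol is the margin (how far that span reaches from its median); it is the shift's spread that the margin measures: how near either level comes to the true value is another matter. On this step: -59.1 kcal/mol plus 7.1 kcal/mol gives -52.0 kcal/mol; the calculation at B3LYP-D3(BJ)/def2-TZVP has -52.2 kcal/mol; the two values lie 0.2 kcal/mol apart, inside the margin.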